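How far along its path does the saddle point of this step lie, how does that go with the reaction energy, and does this step go with its class?

At the reactant end of the path, before any bond has started to change, all the heavy atoms of the step still belong to one molecule, and the reaction as drawn is `O=[C:3]1[CH2:7][CH:4]=[CH:9][C@H:2](c2ncco2)[O:1]1>>O=[C:3]=[O:1].c1coc(/[CH:2]=[CH:9]\[CH:4]=[CH2:7])n1`. As drawn, from left to right, this step is a retro-hetero-Diels-Alder loss of carbon dioxide from a 3,6-dihydro-2-pyranone to a diene.

The reactant has one six-membered lactone ring, whose atoms run O1, C2, C9, C4, C7, C3 and back to O1. C3 is the carbonyl carbon: it carries a doubly bonded oxygen outside the ring and is joined to the ring oxygen O1 and to the methylene carbon C7. C7 bears two hydrogens and stands between C3 and C4. C4 and C9 bear one hydrogen each and share the one carbon-carbon double bond of the lactone ring. C2 stands between C9 and O1. It bears one hydrogen and an oxazole ring, and it is the one stereocentre of the reactant. The oxazole is a five-membered ring with one nitrogen and one oxygen, attached to C2 through the ring carbon that lies between these two heteroatoms. This is the one group on the reacting atoms other than hydrogen and the carbonyl oxygen.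

Two bonds of the lactone ring break: C7-C3 breaks, and C2-O1 breaks. The ring is thereby cut into two fragments. One fragment holds C3, O1 and the carbonyl oxygen. In it O1-C3 rises to a double bond, so C3 ends as the central carbon of carbon dioxide, with two doubly bonded oxygens. The other fragment holds the four carbons C2, C9, C4 and C7 and the oxazole ring. In it C9-C2 rises to a double bond, C7-C4 rises to a double bond, and C4-C9 drops to a single bond. The chain of four carbons is then a diene: C7 is its methylene end, and C2, at its other end, still bears one hydrogen and the oxazole ring but is no longer a stereocentre. The oxazole ring keeps all its bonds as drawn, and every hydrogen stays on its carbon.

At B3LYP-D3(BJ)/def2-SVP in the gas phase: electronic energies, counted from the minimum at the reactant end of the path; a bond's progress is the share made of its change in Wiberg bond order between the path's two ends. 37.1 kcal/mol up to the saddle point, -7.1 kcal/mol from end to end of the path. At the saddle point C7-C3 measures 1.74 Å (bond order 0.66) and C2-O1 measures 2.23 Å (bond order 0.24). There the two breaking bonds have come 53% of their way on the mean; in its class, 409 steps computed alike, the median is 53% and eight of ten lie between 50% and 56%: this step lies inside that span. Cut in two at their median reaction energy, -0.4 kcal/mol, these steps stand so: the half with the lower reaction energies has its saddle points at a median of 53%, the other half at 54%: within a point of each other: in this class the two halves do not part; this step is of the half with the lower reaction energies. Taken class by class, 87 classes computed alike: the classes' saddle points lie at a median of 27% in the third with the most downhill median reaction energies (-107.9 kcal/mol to -31.5 kcal/mol), 39% in the middle third, 51% in the third at the uphill end (-9.5 kcal/mol to +39.7 kcal/mol); this step's class, at -0.4 kcal/mol, belongs to the last third; for related steps textbooks know this direction, the more downhill the earlier the saddle point, as the Hammond postulate. Of every 100 steps of this step's class 0 have the bond in C7-C3's place further along at the saddle point, 100 the one in C2-O1's place, and in 0 the two are level or no call can be made; in this step C2-O1 is the further along. A next step of this step's class has 3 points to allow for around the class's median: eight of ten or more of its steps keep within that. On the same geometries the more reliable ωB97M-V/def2-TZVP puts this step's barrier about 10 kcal/mol higher than B3LYP-D3(BJ)/def2-SVP does, which would make it about 47 kcal/mol. On the same geometries ωB97M-V/def2-TZVP puts this step's reaction energy about 3 kcal/mol higher than B3LYP-D3(BJ)/def2-SVP does, which would make it about -4 kcal/mol.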